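Bonds to break in `COC(=O)[C@@H](C)[c:9]1[n:4][s:5][c:6](=O)[o:3]1>>COC(=O)[C@@H](C)[C:9]#[N+:4][S-:5].O=[C:6]=[O:3]`: C9-O3 and S5-C6, both of them ring bonds. As drawn, from left to right, this step is a loss of carbon dioxide from a 1,3,4-oxathiazol-2-one to a nitrile sulfide.

Left side: one molecule, a five-membered ring that holds a carbonyl group and bears a side chain on one ring carbon. Right side: two molecules, an open-chain nitrile sulfide and carbon dioxide.

No pair of atoms on the product side is bonded that was apart in the ring, so the list of new bonds is empty, and the new features are bond orders and charges. C9 is the ring carbon with the side chain, a stereogenic carbon that has a methyl group and a methyl ester group on it. C6 is the ring's carbonyl carbon. Once S5-C6 and C9-O3 are gone, C6 and O3 belong to the carbon dioxide, along with the carbonyl oxygen. C6-O3 rises to a double bond there. In the other product, C9-N4 is drawn as a triple bond, N4 has a formal positive charge, and S5 is the terminal atom of the chain with a formal negative charge.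

The geometries, the harmonic frequencies and the energies all come from one level, B3LYP-D3(BJ)/def2-SVP in the gas phase; throughout this class one molecule becomes two; the two reaction energies told here are taken between the separate, relaxed molecules of the two sides, as the product side's energy less the reactant side's; free energies are for ideal gases at 298.15 K, each species at 1 atm. A correction of -14.3 kcal/mol leads from this step's reaction energy of 17.2 kcal/mol in electronic energy to 2.9 kcal/mol in free energy. -13.0 kcal/mol is the entropy term by itself: splitting one molecule into two trades vibration for translation and rotation; zero-point energy and thermal enthalpy make up the other -1.3 kcal/mol of the correction. Leaving the class aside and counting all 8,144 computed steps in which one molecule becomes two, none larger than 24 non-hydrogen atoms, the middle one of the corrections is -15.1 kcal/mol; four in five stay between -17.1 kcal/mol and -13.3 kcal/mol; so a step of no known class is estimated by its electronic reaction energy less 15.1 kcal/mol, with 2.0 kcal/mol as the margin. The margin is too narrow for some kinds of splitting, though, which take off about 18 kcal/mol. Counting this class alone, 261 steps give a median correction of -14.0 kcal/mol, four in five between -14.4 kcal/mol and -13.8 kcal/mol; the step told here stands inside that range. With the class known, take 14.0 kcal/mol off a further step's electronic reaction energy to get the one in free energy, with a margin of 0.4 kcal/mol (how far that range reaches from its median); a margin here is on the correction alone, not on the reaction energy's own accuracy. On this step, by the count of molecules alone, 17.2 kcal/mol less 15.1 kcal/mol gives 2.1 kcal/mol, 0.8 kcal/mol from the computed 2.9 kcal/mol: inside the count's margin of 2.0 kcal/mol. With the class's median instead, 17.2 kcal/mol less 14.0 kcal/mol makes 3.2 kcal/mol, 0.3 kcal/mol away from the computed 2.9 kcal/mol, inside the class's margin of 0.4 kcal/mol; on this step the class's rule is the closer of the two.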